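Look at the groups on the reacting atoms in `C/[N:6]=[CH:9]\N.O/[CH:5]=[CH:2]\[NH2:7]>>[H]/[N:7]=[CH:2]/[CH:5](O)[CH:9](N)[NH:6]C`: a methyl group on N6, an amino group on C9, a hydroxyl group on C5, and on C2 the amino nitrogen N7, which carries H7. In this step, as in every member of its class, a carbon-carbon bond forms, a hydrogen-nitrogen bond forms, a hydrogen-nitrogen bond breaks, a carbon-nitrogen single bond becomes a double bond, a carbon-carbon double bond becomes a single bond and a carbon-nitrogen double bond becomes a single bond; the members are steps that start from two molecules, all from a public data set and recomputed here. The sorting looks at the changing bonds and at which of them share an atom, at nothing beyond in the molecules; the members hold up to 10 non-hydrogen atoms.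

What are the two molecules, then? The one, `C/[N:6]=[CH:9]\N`, is a short open chain with a carbon-nitrogen double bond between C9 and N6. The other, `[NH2:7]/[CH:2]=[CH:5]\O`, is a two-carbon unit with a carbon-carbon double bond between C5 and C2. Where do they join? You bring C5 to C9, and C9-C5 forms as the new carbon-carbon bond. What happens to the hydrogen? H7 passes from one nitrogen to the other: N7-H7 breaks and N6-H7 forms. And the double bonds? C5-C2 drops to a single bond, C9-N6 drops to a single bond, and N7-C2 rises to a double bond. At the saddle point the reacting atoms form a ring of six atoms: C9, C5, C2, N7, H7 and N6. What is new in the product, `[H]/[N:7]=[CH:2]/[CH:5](O)[CH:9](N)[NH:6]C`? C5 now links C2 to C9, N6 bears the former H7 as well as its methyl group, and N7 bears one hydrogen.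

Both barriers are electronic energies in the gas phase, counted from the separated molecules, on geometries from B3LYP-D3(BJ)/def2-SVP. This step's barrier reads 12.9 kcal/mol at B3LYP-D3(BJ)/def2-SVP and 21.7 kcal/mol at ωB97M-V/def2-TZVP, a move by +8.8 kcal/mol. That move has a median of +8.2 kcal/mol in its class (34 steps computed alike) and runs from +6.6 kcal/mol to +9.2 kcal/mol in eight of ten: this step lies inside that span. For a next step of this class computed alike, add the class's median to its barrier at B3LYP-D3(BJ)/def2-SVP and allow 1.6 kcal/mol either way for the barrier at ωB97M-V/def2-TZVP: it held in eight of ten or more of these steps. If nothing is added, this step's barrier at B3LYP-D3(BJ)/def2-SVP is 8.8 kcal/mol off the one at ωB97M-V/def2-TZVP; with the median added the sum reads 21.1 kcal/mol and misses by 0.6 kcal/mol: within the allowance. The 34 steps counted include this step.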